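`CC(C)[C:5](C)=[C:8]=O.FC(F)C[CH:7]=[O:3]>>CC(C)[C@:5]1(C)[C:8](=O)[O:3][C@H:7]1CC(F)F`

`CO[C:5](C)=[C:8]=O.FC(F)C[CH:7]=[O:3]>>CO[C@@:5]1(C)[C:8](=O)[O:3][C@@H:7]1CC(F)F`

As drawn, from left to right, either reaction is a [2+2] cycloaddition of a ketene with a carbonyl compound to a beta-lactone.

Same in both: the aldehyde is one and the same molecule, with O3 double-bonded to C7, and C7 carrying a hydrogen and a two-carbon chain that ends in a carbon with two fluorines. The ketene core is shared too: C5 double-bonded to C8, C8 double-bonded to its oxygen, and a methyl group on C5. Two bonds form in each reaction: C5-C7 and C8-O3. No bond breaks as drawn. C5-C8 drops to a single bond, and C7-O3 drops to a single bond.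

The one change sits directly on C5, an atom that gains a bond. The isopropyl member has an isopropyl group there, joined through its central carbon; the methoxy member has a methoxy group, joined through its oxygen.

Each product is a beta-lactone, a four-membered ring of three carbons and one oxygen. In it, C8 is the carbonyl carbon, bonded to O3 and C5. C7 links O3 to C5 and keeps its hydrogen and the fluorinated chain. C5 holds the methyl group and the varied group.

The energies at both levels rest on the geometries optimised at B3LYP-D3(BJ)/def2-SVP; the zero of both barriers is the separated molecules; two barriers that lie 1.0 kcal/mol or less apart count as too close to call; every barrier below is an electronic energy in the gas phase.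

At B3LYP-D3(BJ)/def2-SVP, the isopropyl member has a barrier of 18.7 kcal/mol and the methoxy member one of 9.2 kcal/mol; the methoxy member's is the lower by 9.5 kcal/mol.

At B3LYP-D3(BJ)/def2-TZVP one finds a barrier of 24.2 kcal/mol for the isopropyl member and of 14.0 kcal/mol for the methoxy member, a gap of 10.2 kcal/mol with the methoxy member as the lower.

Going from B3LYP-D3(BJ)/def2-SVP to B3LYP-D3(BJ)/def2-TZVP, the barrier of the isopropyl member moves by +5.5 kcal/mol, that of the methoxy member by +4.8 kcal/mol: the gap (the methoxy member's barrier less the isopropyl member's) goes from -9.5 kcal/mol to -10.2 kcal/mol and so moves by 0.7 kcal/mol.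

With 461 pairs of 357 reactions of this class counted, 2.8 kcal/mol is the median size of a barrier's move and 0.4 kcal/mol that of a gap's; eight of ten gaps move by 0.8 kcal/mol or less; among the 338 pairs with a called gap at B3LYP-D3(BJ)/def2-SVP the order is the same at B3LYP-D3(BJ)/def2-TZVP for 323, the other way round for none and too close to call for 15; the count holds this pair too.

For a further pair of this class, the gap at B3LYP-D3(BJ)/def2-SVP stands for the gap at B3LYP-D3(BJ)/def2-TZVP, give or take 0.8 kcal/mol in eight cases of ten; a single barrier is another matter: its median move, 2.8 kcal/mol, is at least twice the gap's, 0.4 kcal/mol; these numbers are on the change of level alone, not on how true either level is.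

For this pair the gap's move is 0.7 kcal/mol: within the 0.8 kcal/mol of eight in ten; and the order stands: the lower barrier is the methoxy member's at B3LYP-D3(BJ)/def2-SVP and at B3LYP-D3(BJ)/def2-TZVP.

How often such an estimate holds was counted on some computed cases of the class; for further cases it may hold less often.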